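Given `FC(F)(F)[C:1]#[N+:7][N-:8]c1ccccc1.[CH2:9]=[O:5]>>FC(F)(F)[C:1]1=[N:7][N:8](c2ccccc2)[CH2:9][O:5]1`, which bonds change, how far is the barrier corrected between two kinds of energy, and what margin does a further reaction of the class need?

The bonds change in a ring of five reacting atoms at the saddle point: C1, N7, N8, C9 and O5. As drawn, from left to right, this step is a 1,3-dipolar cycloaddition of a nitrile imine to a carbonyl group.

The nitrile imine is `FC(F)(F)[C:1]#[N+:7][N-:8]c1ccccc1`. Its reacting chain runs from C1 through N7 to N8. C1 carries a trifluoromethyl group and a triple bond to N7. N7 carries a formal positive charge and bears no substituent. N8 is joined to N7 by a single bond, and it carries a formal negative charge and a phenyl group. The carbonyl partner is formaldehyde, `[CH2:9]=[O:5]`. Its carbon, C9, carries two hydrogens and a double bond to O5, and O5 has no other bond.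

The two ends of the chain, C1 and N8, meet the two ends of the carbonyl group. As drawn, the oxygen joins the carbon end of the chain and the carbonyl carbon joins the nitrogen end: C1-O5 forms, and N8-C9 forms. In the same step, C1-N7 drops to a double bond and O5-C9 drops to a single bond. The trifluoromethyl group remains on C1 and the phenyl group remains on N8, and the bonds that hold these two groups are absent from the list of changes.

The product is `FC(F)(F)[C:1]1=[N:7][N:8](c2ccccc2)[CH2:9][O:5]1`. New in it is a five-membered ring, closed by C1-O5 and N8-C9, and the drawing of it has no formal charges. C1 now bears O5, N8 now bears C9, and C9 now stands as a ring methylene between N8 and O5.

Both barriers count from the separated molecules, at B3LYP-D3(BJ)/def2-SVP, with geometries and harmonic frequencies of that level, as ideal gases at 298.15 K and 1 atm each; in this class two molecules meet at the saddle point. Added here are the changes in zero-point energy and thermal enthalpy and the entropy term, which is minus the temperature times the change in entropy. The barrier goes from 2.7 kcal/mol in electronic energy to 15.4 kcal/mol in free energy: by +12.7 kcal/mol. The entropy term alone comes to +11.8 kcal/mol: at the saddle point two molecules move as one unit, and free motion has turned into vibration. Four in five of 39 counted reactions of the class show a correction from +12.8 kcal/mol to +14.8 kcal/mol, median +13.7 kcal/mol; here it lies under that range. What to try on a further reaction of the class: add 13.7 kcal/mol, allow a margin of 1.1 kcal/mol; at least four cases in five stayed inside that. For this reaction the sum is 16.4 kcal/mol, the computed barrier 15.4 kcal/mol: a gap of 1.0 kcal/mol, inside the margin; the margin is the longer of that range's two sides from the median, so a reaction beyond the end nearer the median can still lie inside it.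

How often such an estimate holds was counted on some computed cases of the class; for further cases it may hold less often.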